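The first thought on seeing `COC[C:8](=[O:2])/[CH:4]=[C:3](/C(F)(F)F)[O:6][SiH3:1]>>COC/[C:8]([O:2][SiH3:1])=[CH:4]/[C:3](C(F)(F)F)=[O:6]` goes to the silyl group. On the left it sits on O6, the oxygen attached to C3, and C3 also carries the trifluoromethyl group; on the right it sits on O2, the oxygen attached to C8, and C8 carries the methoxymethyl group. As drawn, from left to right, this step is a 1,5-shift of a silyl group between the two oxygens of a silyl enol ether of a 1,3-dicarbonyl compound.

Read from the drawing, O2-Si1 forms and O6-Si1 breaks. O2-C8 drops to a single bond, and C3-O6 rises to a double bond. C8-C4 rises to a double bond, and C4-C3 drops to a single bond. C4 stands between C8 and C3 on both sides and keeps its hydrogen. Each oxygen is attached to one end of the stretch C8, C4, C3, so the silyl group travels from one end of that stretch to the other. The trifluoromethyl and methoxymethyl groups stay on the carbons that bear them.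

A forecaster who sees only these structures would ask three things: how high the barrier should be, how long the two silicon-oxygen bonds should be at the transition state, and where that transition state should stand between the two ends. The forecaster pictured silicon bridging both oxygens at the transition state. The forecaster reasoned that silicon would accommodate two partial bonds to oxygen well. The forecaster expected a barrier clearly below that of a proton or alkyl shift across the same distance, mistakenly treating the proton shift as difficult, when in fact a proton passes very easily between the oxygens of the corresponding enol. The forecaster argued that the barrier should remain appreciable since silicon would have to leave its stable tetrahedral environment. O2-Si1 and O6-Si1 should each be stretched relative to a normal bond at the transition state. The forecaster reasoned that a carbonyl beside the trifluoromethyl group would be destabilised. The forecaster concluded that the transition state should be central.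

The calculation takes up these questions in turn, beginning with the height of the climb. Unless something else is named, an energy here is an electronic energy at ωB97M-V/def2-TZVP on geometries from B3LYP-D3(BJ)/def2-SVP in the gas phase, and a barrier is counted from the reactant at its lowest located minimum. The computed step has a 6.1 kcal/mol barrier in electronic energy above the reactant at its lowest located minimum at ωB97M-V/def2-TZVP//B3LYP-D3(BJ)/def2-SVP in the gas phase. The blind forecast of 20.0 kcal/mol for the barrier in electronic energy above the reactant at its lowest located minimum at ωB97M-V/def2-TZVP//B3LYP-D3(BJ)/def2-SVP in the gas phase came out 13.9 kcal/mol too high.

Next come the two silicon-oxygen bonds, taking the one on the trifluoromethyl side to begin with. The path begins with O6-Si1 measuring 1.72 Å at the reactant end of the path and reaches O6-Si1 measuring 1.92 Å at the transition state. The forecast of 2.00 Å for O6-Si1 came out 0.08 Å too long, which counts as a hit. On the methoxymethyl side the path ends with O2-Si1 measuring 1.72 Å at the product end of the path, and the transition state has O2-Si1 measuring 1.93 Å at the transition state. The forecast of 1.96 Å for O2-Si1 came out 0.03 Å too long, which counts as a hit.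

Lengths give one view of the saddle region, and the electron distribution gives another. Charges are IAO charges and bond orders are Wiberg bond orders in the IAO basis, at B3LYP-D3(BJ)/def2-SVP. For the oxygen that gives up silicon, the path starts from O6 with a charge of -0.52 e at the reactant end of the path and comes to O6 with a charge of -0.45 e at the transition state. For the oxygen that takes up silicon, the corresponding entries are O2 with a charge of -0.43 e at the reactant end of the path and O2 with a charge of -0.45 e at the transition state. Silicon itself appears as Si1 with a charge of 0.87 e at the reactant end of the path and then as Si1 with a charge of 0.84 e at the transition state.

The bonds at the centre of the change can now be read one pair at a time. The two silicon-oxygen contacts show O2-Si1 with a bond order of 0.45 and O6-Si1 with a bond order of 0.46. The stretch between the oxygens has C8-C4 with a bond order of 1.30 and C4-C3 with a bond order of 1.41. The two carbon-oxygen bonds have C3-O6 with a bond order of 1.39 and O2-C8 with a bond order of 1.43.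

What remains is the shape of the whole path and the position of its highest point. On the shape, the path runs in two stages through a single transition state, with no minimum between them. How far have the two bonds to silicon come? O2-Si1 has made 59% of its change in bond order at the transition state, and O6-Si1 has made 39% of its change in bond order. On average the two forming and breaking bonds stand at 49% of their change in bond order. The same structure has a synchronicity of 0.80 at the transition state. The blind forecast that the transition state would be central holds: the transition state is central.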